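`c1ccc(-[c:4]2[n:3][n:2][n:5](-c3ccoc3)[n:7]2)cc1`

Which bonds change in this step, and what barrier does the calculation give for it? A phenyl group sits on C4 and a furan ring on N5, and these two atoms are the only substituted positions of the tetrazole ring. The reaction is `c1ccc(-[c:4]2[n:3][n:2][n:5](-c3ccoc3)[n:7]2)cc1>>c1ccc([C:4]#[N+:7][N-:5]c2ccoc2)cc1.[N:3]#[N:2]`. The step drawn here, read from left to right, is a loss of dinitrogen from a 2,5-disubstituted tetrazole to a nitrile imine.

The reactant is one ring of five atoms, a single carbon and four nitrogens, joined in the order C4, N3, N2, N5, N7 and back to C4. As drawn, it carries no formal charges. C4 bears the phenyl group through a carbon-carbon bond. N5 bears the furan ring through a ring carbon that stands one atom removed from the furan oxygen. N2, N3 and N7 carry no substituent. The two ring neighbours of C4 are N3 and N7, and the two ring neighbours of N5 are N2 and N7, so N7 stands between the two substituted atoms.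

Two bonds of the ring break, C4-N3 and N5-N2. N2 and N3 are bonded to each other in the ring and leave as one molecule, dinitrogen, in which N2-N3 is a triple bond. C4, N7 and N5 remain as an open chain. In this chain C4-N7 is a triple bond, and C4 still bears the phenyl group. N7 carries a formal positive charge. N5 carries a formal negative charge and still bears the furan ring. The phenyl and furan rings are drawn unchanged on both sides.

Gas phase, electronic energies, barriers from the reactant at its lowest located minimum; the geometries come from B3LYP-D3(BJ)/def2-SVP. This step's barrier reads 39.1 kcal/mol at B3LYP/def2-SVP and 39.1 kcal/mol at B3LYP-D3(BJ)/def2-SVP, a move by 0.0 kcal/mol. The 125 steps of its class computed alike show 0.0 kcal/mol in the median for that change, eight of ten between -0.5 kcal/mol and +0.2 kcal/mol: this step lies inside that span. The class's median move, 0.0 kcal/mol, is small: what counts on a next step of this class computed alike is the allowance: the barrier at B3LYP/def2-SVP with the median added came within 0.5 kcal/mol of the barrier at B3LYP-D3(BJ)/def2-SVP in eight of ten or more of these steps. Held against this step: the sum, 39.1 kcal/mol, lies 0.0 kcal/mol from the barrier at B3LYP-D3(BJ)/def2-SVP, 39.1 kcal/mol: inside the allowance.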